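`C[C@H:3]1[CH:7]=[C:8](c2cccc(C#N)c2)[CH2:5][S:6]1(=O)=O`

If only the group on C8 changes, what moves at the transition state along with the barrier?

Two reactions to keep side by side: the 3-cyanophenyl member `C[C@H:3]1[CH:7]=[C:8](c2cccc(C#N)c2)[CH2:5][S:6]1(=O)=O>>C/[CH:3]=[CH:7]/[C:8](c1cccc(C#N)c1)=[CH2:5].O=[S:6]=O` and the trimethylsiloxy member `C[Si](C)(C)O[C:8]1=[CH:7][C@@H:3](C)[S:6](=O)(=O)[CH2:5]1>>C[Si](C)(C)O[C:8](/[CH:7]=[CH:3]/C)=[CH2:5].O=[S:6]=O`. Both start from the same ring, with a methyl group on C3 and two oxygens on S6, and the one thing swapped is the group on C8. In each, C3-S6 and C5-S6 break, sulfur dioxide leaves, and an open-chain diene remains. C3-C7 rises to a double bond, C8-C5 rises to a double bond, and C7-C8 drops to a single bond.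

Where does the swapped group sit relative to all that? C8 has no bond to S6, so the group stands on neither breaking bond. C8 is bonded directly to C7 and to C5, and C5 is one of the two carbons that part from S6. C3, the other carbon that parts from S6, is bonded to C7 and has no bond to C8. Two things to find out: how high is the barrier in each member, and what differs between the two transition states, with C5 next door to the group?

The setting, unless another is named: electronic energy, ωB97M-V/def2-TZVP//B3LYP-D3(BJ)/def2-SVP, the gas phase, with a barrier measured from the reactant at its lowest located minimum. In the calculation, from the trimethylsiloxy member to the 3-cyanophenyl member the barrier in electronic energy above the reactant at its lowest located minimum at ωB97M-V/def2-TZVP//B3LYP-D3(BJ)/def2-SVP in the gas phase goes up by 2.5 kcal/mol, from 29.4 kcal/mol to 31.9 kcal/mol. Beside that stands the second pair of barriers, where the barrier in electronic energy above the reactant at its lowest located minimum at B3LYP-D3(BJ)/def2-SVP in the gas phase for the 3-cyanophenyl member, 18.9 kcal/mol, is higher than that for the trimethylsiloxy member, 15.1 kcal/mol.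

Now the transition states. The bond orders are of Wiberg's kind, in the IAO basis and the charges are IAO charges, at B3LYP-D3(BJ)/def2-SVP. Start at the bond next to the group: in the 3-cyanophenyl member, how far has C5-S6 come, set against C3-S6? At the transition state of the 3-cyanophenyl member, C5-S6 is less advanced than C3-S6. Now the trimethylsiloxy member, with C5-S6 and C3-S6 again: at the transition state of the trimethylsiloxy member, C5-S6 is less advanced than C3-S6. Along the path, the transition state is central in both members. For C3, S6 and the bond changes as a whole, the two members are about the same in the mean share of their change in bond order that the two breaking bonds have made, the charge on C3, the charge on S6 and the synchronicity, all at the transition state.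

Where the step ends is the next thing to look at. With the diene and sulfur dioxide apart, the reaction energy in electronic energy between the separate, relaxed molecules of the two sides at ωB97M-V/def2-TZVP//B3LYP-D3(BJ)/def2-SVP in the gas phase for the trimethylsiloxy member, 16.6 kcal/mol, and that for the 3-cyanophenyl member, 17.2 kcal/mol, are about the same.

That leaves C5, the carbon bonded to C8. For this atom, the charge on C5 at the transition state of the trimethylsiloxy member, -0.41 e, is more negative than that at the transition state of the 3-cyanophenyl member, -0.37 e. Which charge on C5 goes with which barrier in this pair?

In this pair the lower barrier in electronic energy above the reactant at its lowest located minimum at ωB97M-V/def2-TZVP//B3LYP-D3(BJ)/def2-SVP in the gas phase goes with the more negative charge on C5 at the transition state.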